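Question: in `C/[CH:1]=[N+:3]1\CCC(=O)[N-:2]1.C1C[C:7](=[O:8])C1>>C[C@@H:1]1[N:3]2CCC(=O)[N:2]2[C:7]2(CCC2)[O:8]1`, where along its path does the saddle point stand, and how high is that saddle point above the complex of the two reacting molecules?

Answer. The step drawn here, read from left to right, is a 1,3-dipolar cycloaddition of an azomethine imine to a carbonyl group. Partner A is `C/[CH:1]=[N+:3]1\CCC(=O)[N-:2]1`, which bears C1, N2 and N3, and partner B is `[O:8]=[C:7]1CCC1`, which bears C7 and O8.

Partner A is a five-membered ring that holds N2 and N3 side by side. N2 carries the formal negative charge and stands next to the ring carbonyl group. N3 carries the formal positive charge and a double bond out of the ring to C1, which bears a methyl group and a hydrogen. Partner B is a four-membered ring whose carbonyl carbon C7 is double-bonded to O8. Comparing the two sides of the drawing, C1-O8 forms and N2-C7 forms. C1-N3 drops to a single bond, and O8-C7 drops to a single bond. The drawn product has a new five-membered ring joined to both old rings.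

Two questions stay open. Do the new bonds arrive in one event or one after the other? What does each partner pay to reach the saddle point?

Charges are IAO charges and bond orders are Wiberg bond orders in the IAO basis, at B3LYP-D3(BJ)/def2-SVP. The optimised saddle point has 1.91 Å for C1-O8 and 1.98 Å for N2-C7 at the transition state. For comparison, the finished ring has a C1-O8 distance of 1.42 Å at the product end of the path and an N2-C7 distance of 1.48 Å. C1-O8 has covered 42% of the way to its product bond order at the transition state, and N2-C7 has covered 47% of the way to its product bond order. The drawn double bonds appear as C1-N3 with a bond order of 1.37 and O8-C7 with a bond order of 1.40. As for the timing, along the path N2-C7 and C1-O8 change together, and along the path the bonds change in one stage. The two forming bonds have made 45% of their change in bond order on average at the transition state, and the structure has a synchronicity of 0.94 at the transition state. This is a central transition state.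

Which frontier pairing lies closer in energy? The separate partners show a gap of 5.1 eV from the HOMO of partner A to the LUMO of partner B at B3LYP-D3(BJ)/def2-SVP and a gap of 5.3 eV from the HOMO of partner B to the LUMO of partner A at B3LYP-D3(BJ)/def2-SVP.

Now to the energies: the setting, unless another is named: enthalpy, ωB97M-V/def2-TZVP//B3LYP-D3(BJ)/def2-SVP, the gas phase, with a barrier measured from the complex of the two partners. What does it cost to bend each partner into shape? The electronic distortion energy of partner B at B3LYP-D3(BJ)/def2-SVP in the gas phase, 15.5 kcal/mol, is smaller than that of partner A, 17.8 kcal/mol. Against that cost stands an electronic interaction energy of -32.6 kcal/mol between the two distorted partners at the transition state at B3LYP-D3(BJ)/def2-SVP in the gas phase.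

How high is the climb? The calculation gives a barrier of 15.0 kcal/mol in enthalpy above the complex of the two partners at ωB97M-V/def2-TZVP//B3LYP-D3(BJ)/def2-SVP in the gas phase. Where does the step end? The path closes with a reaction energy that comes to -11.8 kcal/mol in enthalpy between the minima at the two ends of the path at ωB97M-V/def2-TZVP//B3LYP-D3(BJ)/def2-SVP in the gas phase.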